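A: The step as drawn is `CC(=O)c1ccc([C:5](C)(C)[C:6](=[O:8])[N-:9][Cl:4])cc1>>CC(=O)c1ccc([C:5](C)(C)[N:9]=[C:6]=[O:8])cc1.[Cl-:4]`. C5 carries two methyl groups and a benzene ring with an acetyl group para to it. C5 also holds C6, which bears O8 and N9. N9 carries the formal negative charge and Cl4.

B: And on the right?

A: C5 now stands on N9, and the chloride is free. C5-C6 breaks, N9-Cl4 breaks, C5-N9 forms, and C6-N9 rises to a double bond.

A: As drawn, from left to right, this step is a Hofmann rearrangement of an N-haloamide anion to an isocyanate and a halide ion.

B: One saddle point lies between those two ends. How high is it, and what does "the barrier" mean for it? Which kind of energy, and counted from which zero?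

A: Take one convention and start there. What follows is electronic energy at ωB97M-V/def2-TZVP on geometries from B3LYP-D3(BJ)/ma-def2-SVP (with p functions on hydrogen) in a conductor-like polarizable continuum model of water, with each barrier counted from the reactant at its lowest located minimum, wherever nothing else is named; the geometries were optimised in that medium too. The calculation then gives a barrier that comes to 22.0 kcal/mol in electronic energy above the reactant at its lowest located minimum at ωB97M-V/def2-TZVP//B3LYP-D3(BJ)/ma-def2-SVP (with p functions on hydrogen) in a conductor-like polarizable continuum model of water.

B: That is bare electronic energy. What do the other kinds make of the same saddle point?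

A: Go in order. With zero-point energy included, the step has a barrier that comes to 20.3 kcal/mol in electronic energy with zero-point energy above the reactant at its lowest located minimum at ωB97M-V/def2-TZVP//B3LYP-D3(BJ)/ma-def2-SVP (with p functions on hydrogen) in a conductor-like polarizable continuum model of water.

B: Enthalpy next?

A: Enthalpy brings a barrier that comes to 20.6 kcal/mol in enthalpy above the reactant at its lowest located minimum at ωB97M-V/def2-TZVP//B3LYP-D3(BJ)/ma-def2-SVP (with p functions on hydrogen) in a conductor-like polarizable continuum model of water.

B: Now the quantity that enters a rate. What is the free energy of activation?

A: It is the work of carrying the starting material up to the transition state at constant temperature and pressure, the quantity that stands in the exponent of the rate constant.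

B: Its value for this step?

A: The harmonic treatment yields a barrier that comes to 19.9 kcal/mol in free energy (harmonic, 1 atm) above the reactant at its lowest located minimum at ωB97M-V/def2-TZVP//B3LYP-D3(BJ)/ma-def2-SVP (with p functions on hydrogen) in a conductor-like polarizable continuum model of water.

B: And the treatment of low modes?

A: That treatment yields a barrier that comes to 19.9 kcal/mol in free energy (low modes after Grimme, 1 atm) above the reactant at its lowest located minimum at ωB97M-V/def2-TZVP//B3LYP-D3(BJ)/ma-def2-SVP (with p functions on hydrogen) in a conductor-like polarizable continuum model of water.

B: The standard state comes last among the kinds.

A: The harmonic case then has a barrier that comes to 19.9 kcal/mol in free energy (harmonic, 1 M) above the reactant at its lowest located minimum at ωB97M-V/def2-TZVP//B3LYP-D3(BJ)/ma-def2-SVP (with p functions on hydrogen) in a conductor-like polarizable continuum model of water. The low-mode case has a barrier that comes to 19.9 kcal/mol in free energy (low modes after Grimme, 1 M) above the reactant at its lowest located minimum at ωB97M-V/def2-TZVP//B3LYP-D3(BJ)/ma-def2-SVP (with p functions on hydrogen) in a conductor-like polarizable continuum model of water.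

B: Can these be put as shifts from electronic energy?

A: They can. The barrier, counted from the reactant at its lowest located minimum, falls by 1.7 kcal/mol when electronic energy with zero-point energy takes the place of electronic energy at B3LYP-D3(BJ)/ma-def2-SVP (with p functions on hydrogen) in a conductor-like polarizable continuum model of water. Likewise, the barrier, counted from the reactant at its lowest located minimum, falls by 2.1 kcal/mol when free energy (low modes after Grimme, 1 atm) takes the place of electronic energy at B3LYP-D3(BJ)/ma-def2-SVP (with p functions on hydrogen) in a conductor-like polarizable continuum model of water.

B: Now the zero. Every barrier so far starts at the reactant at its lowest located minimum. Where else can the count begin?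

A: At the minimum at the reactant end of the path, a starting point of its own. That count brings a barrier that comes to 21.9 kcal/mol in electronic energy above the minimum at the reactant end of the path at ωB97M-V/def2-TZVP//B3LYP-D3(BJ)/ma-def2-SVP (with p functions on hydrogen) in a conductor-like polarizable continuum model of water.

B: Where does the step lead?

A: The path ends at the isocyanate and the chloride. The step has a -40.7 kcal/mol reaction energy in electronic energy between the minima at the two ends of the path at ωB97M-V/def2-TZVP//B3LYP-D3(BJ)/ma-def2-SVP (with p functions on hydrogen) in a conductor-like polarizable continuum model of water. The path shows a -48.4 kcal/mol reaction energy in electronic energy between the minima at the two ends of the path at B3LYP-D3(BJ)/ma-def2-SVP (with p functions on hydrogen) in a conductor-like polarizable continuum model of water.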